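Looking at `C[CH:7](O)/[C:1](N)=[C:2](/O)[NH2:9]` on the board, the forecaster thought at once of a cyclic loss of dihydrogen across a conjugated chain of four atoms. Let us read the drawing ourselves as we go. C7 carries a methyl group, a hydroxyl group and H7. C7 is joined to C1, which bears an amino group. C1 is doubly bonded to C2, and C2 holds a hydroxyl group and the nitrogen N9 with H9 on it. On the product side we have `[H]/[N:9]=[C:2](O)/[C:1](N)=[C:7](/C)O` and `[H][H]`. In the drawing C7-H7 breaks, N9-H9 breaks and H7-H9 forms. C7-C1 rises to a double bond, C2-C1 drops to a single bond, and C2-N9 rises to a double bond. The reacting atoms close a ring of six at the transition state.

Now the forecaster's line of thought. The forecaster reasoned that such an elimination should be costly, since two strong bonds to hydrogen would have to be largely broken while the hydrogen molecule was still unfinished. It reasoned that the hydroxyl and amino groups would help the developing double bonds only a little. The forecaster judged the step to be an energetic climb, and it concluded that the transition state should therefore lie on the product side. Both breaking bonds were expected to be well stretched there. The forecaster thought that C7-H7 should be stretched further than N9-H9, because it pictured the carbon as the more reluctant giver of hydrogen and the hydrogen on nitrogen as the more easily shared one.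

So much for reasoning from the drawing; we turn to the optimised structures, and we start with geometry. The carbon end comes up for us now. We have C7-H7 at 1.11 Å at the reactant end of the path, and the saddle point shows C7-H7 at 1.72 Å at the transition state. For this stretch, the forecast of 1.50 Å for C7-H7 came out 0.22 Å too short. Then the nitrogen end. Here we start from N9-H9 at 1.02 Å at the reactant end of the path, and at the top of the path we find N9-H9 at 1.32 Å at the transition state. The forecast of 1.38 Å for N9-H9 came out 0.06 Å too long, which counts as a hit. Between the two hydrogens the calculation finds H7-H9 at 1.01 Å, and the path closes with H7-H9 at 0.76 Å at the product end of the path.

Lengths are one way of asking how far each bond has come; bond orders are another. A word on definitions: the bond orders are of Wiberg's kind, in the IAO basis and the charges are IAO charges, at B3LYP-D3(BJ)/def2-SVP. At the carbon end, C7-H7 stands at 68% of its change in bond order at the transition state. At the nitrogen end, N9-H9 stands at 48% of its change in bond order, and for the new bond, H7-H9 stands at 46% of its change in bond order. Side by side, the bond order of N9-H9 at the transition state, 0.45, is larger than that of C7-H7, 0.30. The skeleton takes part as well, with a bond order of 1.32 for C7-C1 at the transition state, a bond order of 1.28 for C2-C1 and a bond order of 1.43 for C2-N9. We can also watch H7 itself, which carries 0.10 e on H7 at the reactant end of the path and -0.17 e on H7 at the transition state. Its partner H9 has 0.27 e on H9 at the reactant end of the path and 0.14 e on H9 at the transition state. As for the course of the path, the path runs in one stage, and we note a synchronicity of 0.87 at the transition state. Over the three bonds, on average the three forming and breaking bonds stand at 54% of their change in bond order at the transition state. Where the saddle point sits along the way: the blind forecast that the transition state would be late does not hold: this is a central transition state.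

What remains on the board is the height of the climb. Our convention is this: barriers are counted from the minimum at the reactant end of the path; unless something else is named they are given in electronic energy, in the gas phase, at ωB97M-V/def2-TZVP//B3LYP-D3(BJ)/def2-SVP. Between the two ends the computed structures give a reaction energy of 8.3 kcal/mol in electronic energy between the minima at the two ends of the path at ωB97M-V/def2-TZVP//B3LYP-D3(BJ)/def2-SVP in the gas phase. The geometry's own method gives a 55.5 kcal/mol barrier in electronic energy above the minimum at the reactant end of the path at B3LYP-D3(BJ)/def2-SVP in the gas phase. A second functional yields a 63.3 kcal/mol barrier in electronic energy above the minimum at the reactant end of the path at M06-2X/def2-TZVP//B3LYP-D3(BJ)/def2-SVP in the gas phase. Our reference value is a 62.7 kcal/mol barrier in electronic energy above the minimum at the reactant end of the path at ωB97M-V/def2-TZVP//B3LYP-D3(BJ)/def2-SVP in the gas phase. On that height, the blind forecast of 52.0 kcal/mol for the barrier in electronic energy above the minimum at the reactant end of the path at ωB97M-V/def2-TZVP//B3LYP-D3(BJ)/def2-SVP in the gas phase came out 10.7 kcal/mol too low.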